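`O=c1nc[nH:5][cH:2][cH:3]1>>O=C1N=C[NH+:5]=[C-:2][CH2:3]1` is the first reaction, and `O=[C:1](C/[N:10]=[CH:8]/O)[NH2:7]>>O=[C:1]1C[N:10]1[CH:8](O)[NH2:7]` is the second reaction. When the hydrogen shift between neighbouring ring carbons of a pyrimidinone and the transfer of an amide nitrogen within an open-chain amide are each followed from electronic energy to free energy, how far apart do the two barriers come to lie, and which of them is the higher?

The starting material of the first reaction, `O=c1nc[nH:5][cH:2][cH:3]1`, is a six-membered ring built from four carbons and two nitrogens. One ring carbon carries the carbonyl oxygen. Going round from it, the drawing passes an unlabelled nitrogen that bears no hydrogen and an unlabelled carbon with one hydrogen. Next come N5 with its own hydrogen, C2 with H2 and C3 with one hydrogen, and C3 closes the ring back to the carbonyl carbon. Two bonds to hydrogen are at stake. C2-H2 breaks and C3-H2 forms. H2 leaves one ring carbon and arrives at its neighbour. Around the shift, C3-C2 drops to a single bond and C2-N5 rises to a double bond. The product, `O=C1N=C[NH+:5]=[C-:2][CH2:3]1`, keeps the six-membered ring, the carbonyl group and the hydrogen on N5. New in it are a methylene group at C3, next to the carbonyl carbon, a C2 that bears no hydrogen and is drawn with a formal negative charge, and an N5 drawn with a formal positive charge. The molecule stays neutral overall. At the saddle point three of the four named atoms, C2, C3 and H2, form a ring, and C2-N5 lies outside it.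

The starting material of the second reaction, `O=[C:1](C/[N:10]=[CH:8]/O)[NH2:7]`, is an open chain. At one end stands a primary amide: the carbonyl carbon C1 bound to the amino nitrogen N7. A methylene group links C1 to the imine nitrogen N10, which is doubly bonded to C8, and C8 carries one hydrogen and a hydroxyl group. Four bonds among the heavy atoms change. N7-C8 forms and C1-N10 forms, C1-N7 breaks, and C8-N10 drops to a single bond. The amino group, with its two hydrogens still on N7, passes from the carbonyl carbon to the imine carbon, while N10 takes its place at C1. In the product, `O=[C:1]1C[N:10]1[CH:8](O)[NH2:7]`, a three-membered ring has appeared, made of the carbonyl carbon, the methylene carbon and a nitrogen. Outside the ring, C8 is now a saturated carbon bound to N10, to N7, to the hydroxyl oxygen and to one hydrogen. The primary amide and the carbon-nitrogen double bond of the start are gone. At the saddle point the reacting atoms C1, N7, C8 and N10 form a ring of four atoms.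

Read side by side, the drawings have some things in common. Each molecule holds a carbonyl group next to nitrogen, each holds two nitrogens, and each rearranges within itself. The differences are several. One molecule is a ring that stays a ring; the other is a chain that closes a three-membered ring. One ends with formal charges on adjacent atoms; the other ends uncharged throughout. One moves a hydrogen atom between neighbours; the other exchanges bonds among two carbons and two nitrogens and leaves every hydrogen on the atom that held it. Among the features read off the drawings, in the first reaction a hydrogen is among the atoms whose bonds form or break, in the second reaction none is; both start from one molecule and end as one.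

All barriers here stand at ωB97M-V/def2-TZVP on geometries from B3LYP-D3(BJ)/def2-SVP in the gas phase; each barrier is counted from the minimum at the reactant end of the path. Zero-point and thermal terms come from a frequency calculation at B3LYP-D3(BJ)/def2-SVP, at 298.15 K. The first reaction's barrier in kcal/mol: electronic energy 68.7; with zero-point energy 65.3; enthalpy 65.3; free energy (harmonic, 1 atm) 65.1; free energy (low modes after Grimme, 1 M) 65.3. For the second reaction, in kcal/mol: 68.3 in electronic energy, 67.2 with zero-point energy, 66.5 as an enthalpy, 68.6 as a free energy (harmonic, 1 atm), 68.2 as a free energy (low modes after Grimme, 1 M). From 1 atm to 1 M neither free-energy barrier moves: in each reaction one species becomes one saddle point. What is left of the last step once the standard state is set aside, about +0.1 in the first reaction and about -0.4 kcal/mol in the second, is the low modes' treatment after Grimme.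

For the carbon-to-carbon hydrogen shift a set of calculated reactions of its own kind offers a yardstick: among the 830 reactions from one molecule, where a hydrogen goes from carbon to carbon, the zero-point step has a median of -3.7 and its first and last tenth at -5.2 and -2.7 kcal/mol: the first reaction's, -3.4 kcal/mol, lies between these two tenths. The nitrogen transfer through a ring of four has its own yardstick: among the 2,894 reactions from one molecule with no hydrogen among the atoms whose bonds form or break, whose changing bonds close a ring of four, the zero-point step has a median of -1.9 and its first and last tenth at -3.3 and -0.8 kcal/mol: the second reaction's, -1.1 kcal/mol, lies between these two tenths. Placed side by side, adding zero-point energy moves the first reaction's barrier by -3.4 and the second reaction's by -1.1 kcal/mol: the first reaction's step is the lower by 2.3 kcal/mol. Counted off the drawings, the pyrimidinone has four bonds to hydrogen and the open-chain amide six; above 2,500 cm-1 the first reaction has four modes in the reactant and three at the saddle point, the second six and six; in both the first count equals the number of bonds to hydrogen atoms. In the ring, C2-H2 is the bond to hydrogen that breaks, and of the two zero-point steps the modes above 2,500 cm-1 give -4.8 in the first reaction and -0.4 kcal/mol in the second, 4.4 kcal/mol apart, the lower in the first reaction; all other modes together give +1.4 in the first and -0.7 kcal/mol in the second. Here, as in 79 of 100 pairs of this kind, the reaction with a hydrogen among the atoms whose bonds form or break has the lower zero-point step. In the first reaction the bond to hydrogen that is being broken has lost its stiff stretch at the saddle point: that motion has become the way over the barrier; half a quantum of a stretch near 3,000 cm-1, some 4 kcal/mol, is no longer there to be paid. Back to the hydrogen shift and the nitrogen transfer as whole reactions: the two barriers, within 1.0 kcal/mol of each other in electronic energy, lie 2.9 kcal/mol apart in free energy (low modes after Grimme, 1 M), the second reaction's the higher.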